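Question: for the addition of `CC[C:5](C)=[N+:6]=[N-:3]` to `[CH2:1]=[CH:9]C`, which number is meant by the barrier, given that one saddle point can be quoted in several kinds of energy?

Answer. Two bonds have to be made: C5-C9 forms and N3-C1 forms. No bond is broken outright. In the drawn structures C5-N6 drops to a single bond and C9-C1 drops to a single bond, while the link between the two nitrogen atoms is drawn double on both sides. The product `CC[C@:5]1(C)[N:6]=[N:3][CH2:1][C@H:9]1C` is a ring of five atoms, with the ethyl and methyl groups on C5 and a methyl group on C9. At the transition state the reacting atoms C5, N6, N3, C1 and C9 likewise form a ring of five atoms. The labelled equation is `CC[C:5](C)=[N+:6]=[N-:3].C[CH:9]=[CH2:1]>>CC[C@:5]1(C)[N:6]=[N:3][CH2:1][C@H:9]1C`.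

How high is the saddle point, and how does the figure move with the kind of energy? A convention comes before any value: what follows is electronic energy at ωB97M-V/def2-TZVP on geometries from B3LYP-D3(BJ)/def2-SVP in the gas phase wherever nothing else is named, with each barrier counted from the separated molecules. On that footing the calculation gives a barrier of 14.5 kcal/mol in electronic energy above the separated molecules at ωB97M-V/def2-TZVP//B3LYP-D3(BJ)/def2-SVP in the gas phase.

Next comes the zero-point energy: going from electronic energy to electronic energy with zero-point energy at B3LYP-D3(BJ)/def2-SVP in the gas phase raises the barrier, counted from the separated molecules, by 1.8 kcal/mol. The quantity that results is a barrier of 16.2 kcal/mol in electronic energy with zero-point energy above the separated molecules at ωB97M-V/def2-TZVP//B3LYP-D3(BJ)/def2-SVP in the gas phase. For the enthalpy, going from electronic energy to enthalpy at B3LYP-D3(BJ)/def2-SVP in the gas phase moves the barrier, counted from the separated molecules, by 0.8 kcal/mol, which counts as about the same. The computed value is a barrier of 15.2 kcal/mol in enthalpy above the separated molecules at ωB97M-V/def2-TZVP//B3LYP-D3(BJ)/def2-SVP in the gas phase.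

What does the free energy do to a step in which two molecules become one? Here going from electronic energy to free energy (harmonic, 1 atm) at B3LYP-D3(BJ)/def2-SVP in the gas phase raises the barrier, counted from the separated molecules, by 14.8 kcal/mol. The saddle point then stands at a barrier of 29.3 kcal/mol in free energy (harmonic, 1 atm) above the separated molecules at ωB97M-V/def2-TZVP//B3LYP-D3(BJ)/def2-SVP in the gas phase.

The standard state is a separate choice. The standard state of a free energy for dissolved species is a fixed reference concentration of each species, taken in place of the reference pressure used for a gas. With that reference, going from electronic energy to free energy (harmonic, 1 M) at B3LYP-D3(BJ)/def2-SVP in the gas phase raises the barrier, counted from the separated molecules, by 12.9 kcal/mol. This corresponds to a barrier of 27.4 kcal/mol in free energy (harmonic, 1 M) above the separated molecules at ωB97M-V/def2-TZVP//B3LYP-D3(BJ)/def2-SVP in the gas phase.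

What remains is the treatment of the low modes. At the concentration reference the altered treatment yields a barrier of 27.5 kcal/mol in free energy (low modes after Grimme, 1 M) above the separated molecules at ωB97M-V/def2-TZVP//B3LYP-D3(BJ)/def2-SVP in the gas phase. At the pressure reference the same treatment leaves a barrier of 29.4 kcal/mol in free energy (low modes after Grimme, 1 atm) above the separated molecules at ωB97M-V/def2-TZVP//B3LYP-D3(BJ)/def2-SVP in the gas phase.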